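Let us begin with what stands on the board: `C[CH2:7][OH:9].COC(C)(C)[CH:3]=[O:8]>>C[CH:7]=[O:9].COC(C)(C)[CH2:3][OH:8]`. On the left, C7 carries a methyl group, H7, a further hydrogen and O9, and O9 carries H9. In the other molecule, C3 carries one hydrogen and a double bond to O8, and the carbon next to C3 carries two methyl groups and a methoxy group. As drawn, from left to right, this step is an uncatalysed transfer of two hydrogens from an alcohol to a carbonyl group. Reading across the arrow, H7-C3 and H9-O8 form, and H7-C7 and O9-H9 break. C7-O9 rises to a double bond and C3-O8 drops to a single bond.

The saddle point and the minima on both sides are optimised at B3LYP-D3(BJ)/def2-SVP, and every other level we write up here is a single point on those structures. What do we want to know? How high does the saddle point stand above the two molecules, what energy separates the two sides of the arrow, and how far do these two numbers differ from level to level?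

Unless something else is named, barriers are counted from the separated molecules and given in electronic energy, in the gas phase, at B3LYP-D3(BJ)/def2-SVP. The climb to this saddle point comes out as a barrier of 16.6 kcal/mol at B3LYP-D3(BJ)/def2-SVP in the gas phase, in electronic energy, above the separated molecules. For the overall step we have a reaction energy of -4.2 kcal/mol at B3LYP-D3(BJ)/def2-SVP in the gas phase, in electronic energy, between the separate, relaxed molecules of the two sides.

Now we walk through the other levels by name, one at a time, and we write each beside the reference. We begin with the level whose name the reference already shares, and the calculation gives a barrier of 25.6 kcal/mol at B3LYP/6-31G(d)//B3LYP-D3(BJ)/def2-SVP in the gas phase, in electronic energy, above the separated molecules. Across the arrow it has a reaction energy of -3.2 kcal/mol at B3LYP/6-31G(d)//B3LYP-D3(BJ)/def2-SVP in the gas phase, in electronic energy, between the separate, relaxed molecules of the two sides. With B3LYP-D3(BJ)/def2-SVP as the reference, B3LYP/6-31G(d)//B3LYP-D3(BJ)/def2-SVP gives a barrier, counted from the separated molecules, that is 9.0 kcal/mol higher, in electronic energy in the gas phase.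

The next name keeps the basis set of the reference under another functional, and there we find a barrier of 19.9 kcal/mol at ωB97X-D/def2-SVP//B3LYP-D3(BJ)/def2-SVP in the gas phase, in electronic energy, above the separated molecules. The step as a whole comes to a reaction energy of -4.3 kcal/mol at ωB97X-D/def2-SVP//B3LYP-D3(BJ)/def2-SVP in the gas phase, in electronic energy, between the separate, relaxed molecules of the two sides. With B3LYP-D3(BJ)/def2-SVP as the reference, ωB97X-D/def2-SVP//B3LYP-D3(BJ)/def2-SVP gives a barrier, counted from the separated molecules, that is 3.3 kcal/mol higher, in electronic energy in the gas phase.

Three levels remain, and they share one basis set. The first of them assigns the saddle point a barrier of 18.8 kcal/mol at PBE0-D3(BJ)/def2-TZVP//B3LYP-D3(BJ)/def2-SVP in the gas phase, in electronic energy, above the separated molecules. For the step it has a reaction energy of -3.2 kcal/mol at PBE0-D3(BJ)/def2-TZVP//B3LYP-D3(BJ)/def2-SVP in the gas phase, in electronic energy, between the separate, relaxed molecules of the two sides. With B3LYP-D3(BJ)/def2-SVP as the reference, PBE0-D3(BJ)/def2-TZVP//B3LYP-D3(BJ)/def2-SVP gives a barrier, counted from the separated molecules, that is 2.2 kcal/mol higher, in electronic energy in the gas phase.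

The second of the three places the saddle point at a barrier of 24.3 kcal/mol at M06-2X/def2-TZVP//B3LYP-D3(BJ)/def2-SVP in the gas phase, in electronic energy, above the separated molecules. Across the arrow we write a reaction energy of -3.3 kcal/mol at M06-2X/def2-TZVP//B3LYP-D3(BJ)/def2-SVP in the gas phase, in electronic energy, between the separate, relaxed molecules of the two sides. With B3LYP-D3(BJ)/def2-SVP as the reference, M06-2X/def2-TZVP//B3LYP-D3(BJ)/def2-SVP gives a barrier, counted from the separated molecules, that is 7.7 kcal/mol higher, in electronic energy in the gas phase.

The last name on our board brings a barrier of 25.7 kcal/mol at ωB97M-V/def2-TZVP//B3LYP-D3(BJ)/def2-SVP in the gas phase, in electronic energy, above the separated molecules. Beside it we put a reaction energy of -3.4 kcal/mol at ωB97M-V/def2-TZVP//B3LYP-D3(BJ)/def2-SVP in the gas phase, in electronic energy, between the separate, relaxed molecules of the two sides. With B3LYP-D3(BJ)/def2-SVP as the reference, ωB97M-V/def2-TZVP//B3LYP-D3(BJ)/def2-SVP gives a barrier, counted from the separated molecules, that is 9.1 kcal/mol higher, in electronic energy in the gas phase.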